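One position varies, and I start there. It is the carbon of the benzene ring opposite the carbon that carries the heterocycle. Eight groups are tried on it: tert-butyl, formyl, trimethylsilyl, acetoxy, trimethylsiloxy, ethoxycarbonyl, 2-pyridyl and ethoxy. Everything else stays fixed.

I take the tert-butyl member as my drawing: `CC(C)(C)c1ccc(-[c:4]2[n:8][s:6][c:1](=O)[o:7]2)cc1>>CC(C)(C)c1ccc([C:4]#[N+:8][S-:6])cc1.O=[C:1]=[O:7]`. The heterocycle is a five-membered ring. Its atoms run C4, N8, S6, C1, O7 and back to C4. C4 carries the benzene ring. C1 carries an exocyclic oxygen.

Now I read the change. C4-O7 breaks. S6-C1 breaks. Two bonds break and none forms. C1-O7 rises to a double bond. C1, its exocyclic oxygen and O7 leave as `O=C=O`. C4, N8 and S6 stay on the benzene ring as `CC(C)(C)c1ccc([C:4]#[N+:8][S-:6])cc1`. C4-N8 is drawn there as a triple bond, with a plus on N8 and a minus on S6. All eight members run this same change of bonds.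

What differs? Only the group, and it never touches the five ring atoms. The benzene ring stands between it and C4. I sort the groups by the atom that binds them to the benzene ring.

Four attach through carbon. In the formyl member, `O=Cc1ccc(-c2nsc(=O)o2)cc1`, and the ethoxycarbonyl member, `CCOC(=O)c1ccc(-c2nsc(=O)o2)cc1`, that carbon is double-bonded to oxygen. In tert-butyl it bears three methyl groups. In 2-pyridyl it is a carbon of a six-membered ring, next to that ring's nitrogen.

One group attaches through silicon: trimethylsilyl, `C[Si](C)(C)c1ccc(-c2nsc(=O)o2)cc1`.

Three attach through oxygen. In acetoxy, `CC(=O)Oc1ccc(-c2nsc(=O)o2)cc1`, that oxygen goes on to a carbonyl carbon. In trimethylsiloxy, `C[Si](C)(C)Oc1ccc(-c2nsc(=O)o2)cc1`, it goes on to silicon. In ethoxy, `CCOc1ccc(-c2nsc(=O)o2)cc1`, it goes on to an ethyl chain.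

That gives me three groups of members, and I can now ask my questions. How high is the barrier to this ring opening? How much does it move from member to member? What else moves from member to member? How far have the two breaking bonds come at the saddle point?

I need an energy scale now. What follows is electronic energy at ωB97M-V/def2-TZVP on geometries from B3LYP-D3(BJ)/def2-SVP in the gas phase wherever nothing else is named, with each barrier counted from the reactant at its lowest located minimum.

I begin with two groups attached through carbon: the barrier in electronic energy above the reactant at its lowest located minimum at ωB97M-V/def2-TZVP//B3LYP-D3(BJ)/def2-SVP in the gas phase for the tert-butyl member, 41.0 kcal/mol, is lower than that for the formyl member, 42.5 kcal/mol.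

Next I pair the silicon group with an oxygen group: the barrier in electronic energy above the reactant at its lowest located minimum at ωB97M-V/def2-TZVP//B3LYP-D3(BJ)/def2-SVP in the gas phase for the trimethylsilyl member, 41.2 kcal/mol, and that for the acetoxy member, 41.2 kcal/mol, are about the same.

Then come another oxygen group and another group on carbon: the barrier in electronic energy above the reactant at its lowest located minimum at ωB97M-V/def2-TZVP//B3LYP-D3(BJ)/def2-SVP in the gas phase for the trimethylsiloxy member, 40.3 kcal/mol, is lower than that for the ethoxycarbonyl member, 42.2 kcal/mol.

The remaining pair is this: the barrier in electronic energy above the reactant at its lowest located minimum at ωB97M-V/def2-TZVP//B3LYP-D3(BJ)/def2-SVP in the gas phase for the 2-pyridyl member, 41.0 kcal/mol, and that for the ethoxy member, 40.3 kcal/mol, are about the same.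

That covers all eight, each once. For the whole set I note a range of 2.2 kcal/mol between the lowest and the highest value of the barrier in electronic energy above the reactant at its lowest located minimum at ωB97M-V/def2-TZVP//B3LYP-D3(BJ)/def2-SVP in the gas phase in the series.

I take one quantity at a time. The reaction energy comes next. The right side is two separate molecules, and I hold them against the reactant. In rising order of the reaction energy in electronic energy between the separate, relaxed molecules of the two sides at ωB97M-V/def2-TZVP//B3LYP-D3(BJ)/def2-SVP in the gas phase: the ethoxy member, 20.6 kcal/mol; the 2-pyridyl member, 21.7 kcal/mol, and the tert-butyl member, 21.7 kcal/mol, and the trimethylsiloxy member, 21.7 kcal/mol, and the trimethylsilyl member, 21.7 kcal/mol, and the acetoxy member, 21.9 kcal/mol, and the ethoxycarbonyl member, 22.0 kcal/mol, and the formyl member, 22.3 kcal/mol, about the same.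

Now I go to the saddle point itself. How far has each breaking bond come there? I fix the meaning of my terms. Bond orders are Wiberg bond orders in the IAO basis and charges are IAO charges, at B3LYP-D3(BJ)/def2-SVP.

I start with the position of the saddle point on the path: the transition state is late in all eight members.

Now I look at single members, one from each end of my sorting. For the formyl group, C4-O7 stands at 73% of its change in bond order at the transition state of the formyl member, and S6-C1 stands at 52% of its change in bond order.

I turn to a group on oxygen. For ethoxy, C4-O7 stands at 75% of its change in bond order at the transition state of the ethoxy member, and S6-C1 stands at 48% of its change in bond order.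

I check one group on carbon with no carbonyl. For tert-butyl, C4-O7 stands at 74% of its change in bond order at the transition state of the tert-butyl member, and S6-C1 stands at 50% of its change in bond order.

Bond orders are one measure. Distances are another, and I read those from the optimised structures. Among the groups with a carbonyl carbon on the benzene ring, I find 2.03 Å for C4-O7 and 2.22 Å for S6-C1 at the transition state of the formyl member, beside 2.04 Å for C4-O7 and 2.22 Å for S6-C1 at the transition state of the ethoxycarbonyl member.

Among the groups on oxygen, I find 2.06 Å for C4-O7 and 2.17 Å for S6-C1 at the transition state of the ethoxy member, beside 2.07 Å for C4-O7 and 2.17 Å for S6-C1 at the transition state of the trimethylsiloxy member.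

The silicon group has 2.05 Å for C4-O7 and 2.19 Å for S6-C1 at the transition state of the trimethylsilyl member.

The next quantity is the charge on O7, the atom that leaves with C1. I set two members side by side and note a charge of -0.43 e on O7 at the transition state of the formyl member, beside a charge of -0.44 e on O7 at the transition state of the ethoxy member.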